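The groups on and next to the reacting atoms can be read straight off the drawing: `c1ccc([N-:3][N+:9]#[CH:6])cc1.C[C:1]#[C:4]c1ccoc1>>C[c:1]1[cH:6][n:9][n:3](-c2ccccc2)[c:4]1-c1ccoc1`. As drawn, from left to right, this step is a 1,3-dipolar cycloaddition of a nitrile imine to an alkyne.

The molecule on the left, `[CH:6]#[N+:9][N-:3]c1ccccc1`, has a chain of three atoms at its working end: N3, N9 and C6. N3 carries the formal negative charge and a phenyl group, N9 carries the formal positive charge, and C6 carries a hydrogen at the far end of the C6-N9 triple bond. The partner, `C[C:1]#[C:4]c1ccoc1`, is an alkyne with a methyl group on C1 and a furan ring on C4. The furan is attached through a ring carbon that is not next to the ring oxygen.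

Two bonds form. C6-C1 joins the hydrogen-bearing end of the chain to the methyl-bearing alkyne carbon, and N3-C4 joins the phenyl-bearing nitrogen to the furan-bearing alkyne carbon. No pair of atoms bonded on the left comes apart. The C6-N9 triple bond and the C1-C4 triple bond of the left side each appear on the right as a ring bond. The product, `Cc1cnn(-c2ccccc2)c1-c1ccoc1`, is a single molecule with no formal charges, a pyrazole: a five-membered ring with two adjacent nitrogens. The two alkyne ends carry different groups, and two orientations can be drawn; the one here places furan and phenyl on neighbouring ring atoms.

A reaction energy here is the product side's energy less the reactant side's, taken between the separate, relaxed molecules of the two sides; geometries, harmonic frequencies and energies are all computed at B3LYP-D3(BJ)/def2-SVP in the gas phase; the class is one in which two molecules become one. In electronic energy the reaction energy is -103.1 kcal/mol, with zero-point energy -97.3 kcal/mol: this step's correction comes to +5.8 kcal/mol. Joining two molecules into one turns part of their free motion into vibrations; each vibration holds zero-point energy even at absolute zero, and the product side carries more of that energy. Taking every class together, over 22,029 computed steps in which two molecules become one, none larger than 28 non-hydrogen atoms, around a median of +4.5 kcal/mol, four in five of the corrections lie from +3.4 kcal/mol to +5.6 kcal/mol; where no class is known, add 4.5 kcal/mol to the electronic reaction energy and keep a margin of 1.1 kcal/mol. That count is mostly of cycloadditions, though, and a whole class of any kind can lie outside its margin. For the 384 steps counted in this class alone the correction has a median of +5.8 kcal/mol and spans +5.3 kcal/mol to +7.0 kcal/mol in four cases of five; the step told here stands inside that range. With the class known, add 5.8 kcal/mol to a further step's electronic reaction energy to get the one with zero-point energy, with a margin of 1.2 kcal/mol, as far as that range reaches from the median; a margin here is on the correction alone, not on the reaction energy's own accuracy. Worked on this step, the rule by the count of molecules gives -98.6 kcal/mol; computed: -97.3 kcal/mol; 1.3 kcal/mol apart, outside the count's margin of 1.1 kcal/mol. The class's rule on this step: -103.1 kcal/mol plus 5.8 kcal/mol gives -97.3 kcal/mol, which is the computed value to the tenth; of the two the class's rule lands nearer.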